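`c12c(c(OC[C@H]3CCCN3c3n4c([n:6]cc3)ncc4)ccc1)cccc2.[CH3:5][Cl:2]`

The bonds at stake are N6-C5 and C5-Cl2, in `c12c(c(OC[C@H]3CCCN3c3n4c([n:6]cc3)ncc4)ccc1)cccc2.[CH3:5][Cl:2]>>c1c(OC[C@@H]2N(CCC2)c2n3ccnc3[n+:6]([CH3:5])cc2)c2c(cc1)cccc2.[Cl-:2]`: N6-C5 forms and C5-Cl2 breaks. N6 stands in the six-membered ring of the fused heteroarene of the substrate, and C5 is the methyl carbon of the chloromethane, bonded to Cl2. The reactants carry no charge; in the products N6 bears a positive formal charge and Cl2 is a chloride anion.

In kind, the step is an SN2 attack on an alkyl halide by a pyridine-type nitrogen.

How high is the saddle point between these two sides? Which kind of energy does that height belong to, and from which zero is it counted?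

For a first number, gas-phase electronic energy is meant, counted from the separated molecules, unless said otherwise. OrbMol v2 (a neural network potential) supplied both energies and geometries. The calculation gives the step a 26.4 kcal/mol barrier above the separated molecules, in electronic energy. The path began from a single starting conformer.

What becomes of this number when the bare electronic energy gives way to free energy? In the treatment of low modes after Grimme, each vibration's entropy lies between that of a harmonic oscillator and that of a free rotor, the softer the vibration the closer to the rotor, while zero-point energy and enthalpy stay harmonic. Free energy (low modes treated after Grimme, 298 K, 1 atm) instead of electronic energy raises the barrier from the separate molecules by 12.5 kcal/mol. The free-energy figure for the step is a 38.9 kcal/mol barrier above the isolated molecules, in free energy.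

The substrate and the chloromethane are two partners. From where, then, is the barrier counted: from the separate molecules, or from the two held in contact? Back in electronic energy, the step shows a 33.4 kcal/mol barrier above the complex of the two partners, in electronic energy. From the two partners' complex the electronic barrier is 7.0 kcal/mol higher than from the isolated molecules. The free energy has its counterpart in a 35.2 kcal/mol barrier above the complex of the two partners, in free energy. The potential was built to copy ωB97M-V in def2-TZVPD.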